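Exam question: which bonds change when the nitrone `C1CC1[N+:8](=[CH2:4])[O-:6]` meets the unsaturated aldehyde `CC/[CH:5]=[CH:9]/C=O` to give `CC[C@@H:5]1[CH2:4][N:8](C2CC2)[O:6][C@H:9]1C=O`, and how high is the barrier of this step?

On the nitrone, C4 is a methylene end with two hydrogens, N8 carries the cyclopropyl group and a formal positive charge, and O6 carries a formal negative charge. N8 is doubly bonded to C4 and singly bonded to O6, so C4, N8 and O6 make up the reacting unit of this molecule. On the aldehyde, the C5-C9 double bond is drawn trans: C5 carries the ethyl group and C9 carries the formyl group. The product shows which ends meet. In it, C5 is joined to C4 and C9 is joined to O6. So the methylene end of the nitrone pairs with the carbon that carries the ethyl group, and the nitrone oxygen pairs with the carbon that carries the formyl group.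

C4-C5 forms and O6-C9 forms in the same step. These two new bonds close a ring of five atoms: C5, C4, N8, O6 and C9. C4-N8 drops to a single bond, and C5-C9 drops to a single bond. The formal charges on N8 and O6 are gone in the product, and N8 keeps its cyclopropyl group. No bond in the cyclopropyl ring, the ethyl group or the formyl group changes. C5 and C9 are drawn as stereocentres in the product. At the saddle point the reacting atoms form a ring of five atoms, and the transition state is exo, with the formyl group s-cis to the reacting C5-C9 double bond.

How high is the barrier of this step?

No structure was relaxed in a solvent: each number there rests on single points at the gas-phase geometries and is set against the gas phase; energies are electronic, at B3LYP-D3(BJ)/def2-SVP, the barrier counted from the complex of the two partners; 0.5 kcal/mol or less counts as about the same. For this saddle point the calculation gives a barrier of 11.4 kcal/mol in the gas phase. The conductor-like model lowers the barrier by 0.3 kcal/mol in acetonitrile and lowers it by 0.1 kcal/mol in toluene: both count as about the same as in the gas phase. SMD lowers the barrier by 0.4 kcal/mol in acetonitrile and leaves it unchanged to the tenth of a kcal/mol in toluene: both count as about the same as in the gas phase. The conductor-like model and SMD lie within 0.5 kcal/mol of each other in the barrier, for each solvent. By charge is meant the IAO charge. The labelled atoms are C4, N8 and O6 of the nitrone and C5 and C9 of the aldehyde, and at them C4-C5 and O6-C9 form and C4-N8 and C5-C9 drop to single bonds. The labelled atoms bear 0.22 e less charge, whatever its sign, at the transition state than at the reactant end of the path. In every 100 steps computed alike whose labelled atoms bear over 0.10 e less charge, signs aside, at the transition state, acetonitrile in the conductor-like model lowers the barrier in 31, raises it in 33 and leaves it about the same in 36: this step belongs to the 36 with about the same barrier; in SMD acetonitrile leaves this step's barrier about the same.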